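`O=[N+]([O-])c1ccc([C:3]#[N+:2][CH2-:9])cc1.c1cc([C:6]#[CH:8])co1>>O=[N+]([O-])c1ccc([C:3]2=[N:2][CH2:9][CH:8]=[C:6]2c2ccoc2)cc1`

`[CH:3]#[N+:2][CH2-:9].c1cc([C:6]#[CH:8])co1>>c1cc([C:6]2=[CH:8][CH2:9][N:2]=[CH:3]2)co1`

Each of the two reactions drawn here, read from left to right, is a 1,3-dipolar cycloaddition of a nitrile ylide to an alkyne.

What stays the same in both reactions is the alkyne partner and the way it is joined to the ylide. That partner is a furan ring carrying a terminal alkyne: C6 is the alkyne carbon bonded to the ring, and C8 is the alkyne carbon that bears hydrogen. The ylide in each case is a chain of three heavy atoms, C3, N2 and C9. C3 is triple-bonded to N2, N2 bears a positive formal charge, and C9 is a methylene end with a negative formal charge. In the 4-nitrophenyl member and the hydrogen member alike, two bonds form: C3-C6 and C9-C8. No bond breaks as drawn. C6-C8, a triple bond in the alkyne, stands as a double bond in the product.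

The one group that is changed stands on C3, an atom that gains a bond. In the 4-nitrophenyl member, C3 carries a benzene ring whose nitro group lies para to C3; in the hydrogen member, C3 carries a hydrogen atom.

Each product contains a five-membered ring with one nitrogen atom in it. Around that ring, C3 is double-bonded to N2, C9 is a methylene group between N2 and C8, and C6 carries the furan ring. The changed group and the furan ring stand on neighbouring ring atoms, C3 and C6.

The energies at both levels rest on the geometries optimised at B3LYP-D3(BJ)/def2-SVP; the two barriers have one kind of zero: the separated molecules; the kind of energy and the medium stay the same throughout: electronic energy, in the gas phase; at 1.0 kcal/mol or less a gap counts as too close to call.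

For the 4-nitrophenyl member the barrier at B3LYP-D3(BJ)/def2-SVP is 3.2 kcal/mol, for the hydrogen member it is 7.4 kcal/mol; the 4-nitrophenyl member's is the lower by 4.2 kcal/mol.

The 4-nitrophenyl member comes to a barrier of 5.2 kcal/mol at B3LYP-D3(BJ)/def2-TZVP, the hydrogen member to one of 8.8 kcal/mol: the two lie 3.6 kcal/mol apart, and the 4-nitrophenyl member has the lower barrier.

Between B3LYP-D3(BJ)/def2-SVP and B3LYP-D3(BJ)/def2-TZVP the two barriers move by +2.0 kcal/mol (the 4-nitrophenyl member) and +1.4 kcal/mol (the hydrogen member); the gap, the hydrogen member's barrier less the 4-nitrophenyl member's, goes from +4.2 kcal/mol to +3.6 kcal/mol: a move of 0.6 kcal/mol.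

Across 136 counted pairs of 153 reactions in this class, 1.6 kcal/mol is the median size of a barrier's move and 0.3 kcal/mol that of a gap's; eight of ten gaps move by 0.6 kcal/mol or less; of the 99 pairs whose gap is called at B3LYP-D3(BJ)/def2-SVP, the order is kept at B3LYP-D3(BJ)/def2-TZVP by 87, turned round by none and too close to call for 12; this pair is among those counted.

When a further pair of the class is taken up, the gap at B3LYP-D3(BJ)/def2-SVP stands for the gap at B3LYP-D3(BJ)/def2-TZVP, give or take 0.6 kcal/mol in eight cases of ten; the barriers themselves move at least twice as far: 1.6 kcal/mol in the median against 0.3 kcal/mol; these numbers are on the change of level alone, not on how true either level is.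

The gap of this pair moves by 0.6 kcal/mol, which lies within the 0.6 kcal/mol of eight in ten; the 4-nitrophenyl member has the lower barrier at B3LYP-D3(BJ)/def2-SVP and at B3LYP-D3(BJ)/def2-TZVP alike: the order holds.

How often such an estimate holds was counted on some computed cases of the class; for further cases it may hold less often.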